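The furan `Br[c:1]1[cH:2][cH:5][cH:7]o1` carries a bromine on C1, the ring carbon next to the oxygen, while C7, on the other side of that oxygen, carries a hydrogen. Between them lie C2 and C5, each with one hydrogen. The partner `[CH2:3]=[C:8](Br)C=O` has a double bond C8-C3, in which C8 bears both a bromine and the aldehyde group and C3 is an unsubstituted methylene end. Written with labels, the step is `Br[c:1]1o[cH:7][cH:5][cH:2]1.O=C[C:8](Br)=[CH2:3]>>O=C[C@@:8]1(Br)[C@@:1]2(Br)O[C@H:7]([CH:5]=[CH:2]2)[CH2:3]1`. Two bonds form: C1-C8 is a new bond between the two bromine-bearing carbons, and C7-C3 is a new bond to the methylene end. C1-C2 drops to a single bond, C5-C7 drops to a single bond, and C8-C3 drops to a single bond. C2-C5 rises to a double bond. The product `O=C[C@:8]1(Br)[CH2:3][C@H:7]2[CH:5]=[CH:2][C@:1]1(Br)O2` is an oxygen-bridged bicycle with the aldehyde group and one bromine on C8. At the saddle point the reacting atoms form a ring of six atoms, in the exo arrangement, with the acrolein partner s-cis.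

How high is the barrier of this step, and by how much does the number differ when other levels are applied as single points to the same set of optimised structures? A convention comes before any energy: the level is B3LYP-D3(BJ)/def2-SVP in the gas phase and the energies are given in electronic energy, unless something else is named; a barrier is counted from the separated molecules.

The shifts are taken one level at a time. With the basis set of the geometry kept, going from B3LYP-D3(BJ)/def2-SVP to PBE0-D3(BJ)/def2-SVP//B3LYP-D3(BJ)/def2-SVP, in electronic energy in the gas phase, lowers the barrier, counted from the separated molecules, by 2.7 kcal/mol. With the triple-zeta basis set, going from B3LYP-D3(BJ)/def2-SVP to PBE0-D3(BJ)/def2-TZVP//B3LYP-D3(BJ)/def2-SVP, in electronic energy in the gas phase, moves the barrier, counted from the separated molecules, by 0.1 kcal/mol, which counts as about the same. Next, going from B3LYP-D3(BJ)/def2-SVP to M06-2X/def2-TZVP//B3LYP-D3(BJ)/def2-SVP, in electronic energy in the gas phase, raises the barrier, counted from the separated molecules, by 6.6 kcal/mol. For the two range-separated levels, going from B3LYP-D3(BJ)/def2-SVP to ωB97X-D/def2-TZVP//B3LYP-D3(BJ)/def2-SVP, in electronic energy in the gas phase, raises the barrier, counted from the separated molecules, by 7.6 kcal/mol, and going from B3LYP-D3(BJ)/def2-SVP to ωB97M-V/def2-TZVP//B3LYP-D3(BJ)/def2-SVP, in electronic energy in the gas phase, raises the barrier, counted from the separated molecules, by 6.9 kcal/mol.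

The barriers themselves start from the geometry's own level, where the calculation finds a barrier of 11.1 kcal/mol in electronic energy above the separated molecules at B3LYP-D3(BJ)/def2-SVP in the gas phase. The single points then yield a barrier of 8.4 kcal/mol in electronic energy above the separated molecules at PBE0-D3(BJ)/def2-SVP//B3LYP-D3(BJ)/def2-SVP in the gas phase. Beside it stands a barrier of 11.2 kcal/mol in electronic energy above the separated molecules at PBE0-D3(BJ)/def2-TZVP//B3LYP-D3(BJ)/def2-SVP in the gas phase. The next level has a barrier of 17.8 kcal/mol in electronic energy above the separated molecules at M06-2X/def2-TZVP//B3LYP-D3(BJ)/def2-SVP in the gas phase. Then comes a barrier of 18.7 kcal/mol in electronic energy above the separated molecules at ωB97X-D/def2-TZVP//B3LYP-D3(BJ)/def2-SVP in the gas phase. The series closes with a barrier of 18.0 kcal/mol in electronic energy above the separated molecules at ωB97M-V/def2-TZVP//B3LYP-D3(BJ)/def2-SVP in the gas phase.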